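`O=C(O)c1ccccc1[O:1][C:9](=O)[C@@H:7]1[CH2:4]C[CH2:5][N:8]1[C:3]([CH2:2]Oc1ccccc1)=[O:6]`

The part that moves is the bond C3-N8, which joins the carbonyl carbon C3 of the phenoxyacetyl arm to the nitrogen N8 of a five-membered ring. The whole molecule is this: `O=C(O)c1ccccc1[O:1][C:9](=O)[C@@H:7]1[CH2:4]C[CH2:5][N:8]1[C:3]([CH2:2]Oc1ccccc1)=[O:6]`. The motion is a rotation about the bond from carbon to nitrogen of a tertiary amide. On one end of C3-N8 stand O6 and C2, and on the other stand C7 and C5. C7 carries an ester, whose O1 leads to a benzene ring bearing an acid group. The coordinates and energies are those of OrbMol v2 (a neural network potential).

The forecaster read C3-N8 as a bond with substantial double-bond character, the ring nitrogen donating its lone pair into the carbonyl, and took the loss of that donation on turning as the source of the barrier. The five-membered ring was judged ordinary for such amides, its nitrogen able to pyramidalize with ease at the transition state, and the lack of any polar medium in the gas phase was thought to place the barrier below the usual range. The phenoxy oxygen on C2 was taken to make the carbonyl a little more demanding of the lone pair, and the ester on C7 to strain the starting form, and these small effects were reckoned to cancel. The start, with C7 beside O6 and C2 next to C5, looked like the preferred form, whereas the end placed the substituted C7 beside the phenoxymethyl arm and gave up any contact between O6 and the ester arm, perhaps including a hydrogen bond from the acid group. The forecaster therefore put the end somewhat above the start, allowing the flexible arm some compensation. At the saddle point, with the double-bond character gone and the nitrogen pyramidalized, C3-N8 was expected to stretch.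

The potential imitates ωB97M-V in def2-TZVPD. The path runs from one minimum over a saddle point to a second minimum. C7 and C5 trade places: C7 is on the side of O6 at the outset, C5 at the finish. The dihedral angle O6-C3-N8-C5 moves from about -170° through 70° at the top to about 0°, and the dihedral angle O6-C3-N8-C7 runs from about 0° through -56° at the top to about -175°. At the top C7 and C5 straddle the carbonyl plane and lean toward O6. C3-N8 moves from 1.35 Å through 1.43 Å at the top to 1.35 Å. The guess for the axis at the transition state, 1.44 Å, was 0.01 Å too long. The angle sum at N8 is 359° at the outset, about 335° at the top and 360° at the finish. C3-C2 is 1.52 Å at the outset, 1.52 Å at the top and 1.53 Å at the finish. The group joined through C9-C7 turns as well: at the top the torsion angle O1-C9-C7-C4 comes to 32°; it is about 90° at the outset and about 85° at the finish.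

The energies follow along the same path. Values are gas-phase electronic energy, counted from the first minimum. The step requires a climb of 20.4 kcal/mol to the saddle point. The path started from one starting conformer. On the barrier the forecaster gave 17.0 kcal/mol, which is 3.4 kcal/mol too low. The step ends 2.1 kcal/mol below its start, leaving a return barrier of 22.5 kcal/mol. The forecast of 1.0 kcal/mol for the end minus the start lay 3.1 kcal/mol too high. Only one of the two paths over the top was computed.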